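Start with the bonds that have to be made and broken in `Brc1ccc(-c2c[c:4]([O:10][CH2:1][CH:6]=[CH2:7])[cH:11][cH:9][cH:3]2)cc1>>Brc1ccc(C2=C[C:4](=[O:10])[C@H:11]([CH2:7][CH:6]=[CH2:1])[CH:9]=[CH:3]2)cc1`: C11-C7 forms and O10-C1 breaks.

Take the left side with me. You have two six-membered rings joined by a single bond, and one of them carries a bromine atom. The other ring carries an ether oxygen, O10, on C4. From O10 a three-carbon chain runs out: C1 is a methylene carbon, C6 comes next, and C7 is the terminal methylene, with a double bond between C6 and C7. C11 is the ring carbon next to C4, and it carries a hydrogen.

Now the right side. C7 stands on C11, which has four single bonds: to its hydrogen, to the chain, to C4 and to C9. O10 sits on C4 as a carbonyl oxygen, and C1 is now the free methylene end of the chain.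

What else changes in the drawing? C4-O10 rises to a double bond and C1-C6 rises to a double bond, while C6-C7 drops to a single bond. In the ring, C11-C4 and C11-C9 each drop to a single bond, and C9-C3 gains double-bond character. Read round O10, C1, C6, C7, C11, C4 and back to O10: that is the loop in which the two drawn bonds form and break.

As drawn, from left to right, this step is a Claisen-type [3,3]-sigmatropic rearrangement of an allyl vinyl or allyl aryl ether, sulfide or amine.

For our walk along the path, energies are given in electronic energy at B3LYP-D3(BJ)/def2-SVP in the gas phase, unless something else is named, and a barrier is counted from the minimum at the reactant end of the path. Also, bond orders are Wiberg bond orders in the IAO basis.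

Now look at O10-C1 and C11-C7 on the path: at 3% of the stretch of the path in which the bonds change the electronic energy at B3LYP-D3(BJ)/def2-SVP in the gas phase is 13.5 kcal/mol above the minimum at the reactant end of the path, with C11-C7 at 2.62 Å (bond order 0.04), O10-C1 at 1.49 Å (0.88).

Do these two bonds change together or one after the other? Along the path O10-C1 changes before C11-C7. You can put figures on that: O10-C1 reaches half of its change at 40% of the stretch of the path in which the bonds change, and C11-C7 reaches half of its change at 62% of that stretch. The path runs in one stage.

Where does the transition state lie? The transition state lies at 54% of the stretch of the path in which the bonds change.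

What do O10-C1 and C11-C7 look like at that point? At 54% of the stretch of the path in which the bonds change the electronic energy at B3LYP-D3(BJ)/def2-SVP in the gas phase is 34.8 kcal/mol above the minimum at the reactant end of the path, with C11-C7 at 2.20 Å (bond order 0.37), O10-C1 at 2.12 Å (0.29).

How high is the climb? It comes to a barrier of 34.8 kcal/mol in electronic energy above the minimum at the reactant end of the path at B3LYP-D3(BJ)/def2-SVP in the gas phase. Right beside it stands a barrier of 40.6 kcal/mol in electronic energy above the minimum at the reactant end of the path at ωB97M-V/def2-TZVP//B3LYP-D3(BJ)/def2-SVP in the gas phase.

Which of the two bonds has come further at the saddle point? At the transition state, O10-C1 is further along than C11-C7.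

And how far have the two come by then? The two forming and breaking bonds have made 54% of their change in bond order at the transition state, on average: by that measure (under 40% early, over 60% late) it is central; where it lies on the way, in per cent of the stretch, is another measure.

Now go on along the stretch and read C11-C7 and O10-C1 once more: at 77% of the stretch of the path in which the bonds change the electronic energy at B3LYP-D3(BJ)/def2-SVP in the gas phase is 29.4 kcal/mol above the minimum at the reactant end of the path, with C11-C7 at 1.91 Å (bond order 0.67), O10-C1 at 2.34 Å (0.11).

The point at 77% of that stretch is not the path's end: its energy stands 17.0 kcal/mol above the minimum at the product end of the path.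

For the step as drawn, the calculation gives a 12.4 kcal/mol reaction energy in electronic energy between the minima at the two ends of the path at B3LYP-D3(BJ)/def2-SVP in the gas phase.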